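Question: how high is the barrier for the splitting of `Cc1no[nH]c1=O` into `C[C-]=[N+]=O` and `N=C=O`, and what does its transition state look like?

The forecaster could see the drawn structures, the list of bonds that change, the level of theory and the medium. It could see no energy, no length and no bond order from the calculation. The labelled reaction is `C[c:5]1[n:4][o:1][nH:3][c:8]1=O>>C[C-:5]=[N+:4]=[O:1].O=[C:8]=[NH:3]`. The reactant is a ring of five atoms, O1, N3, C8, C5 and N4. C5 bears a methyl group, C8 bears an exocyclic oxygen, and N3 bears a hydrogen. Two ring bonds are cut: C8-C5 breaks and N3-O1 breaks. C5, N4 and O1 stay joined and leave as one fragment with the methyl group. C8 and N3 stay joined and leave as the other fragment with the exocyclic oxygen and the hydrogen.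

The forecaster reasoned that the ring is stabilized by cyclic delocalization, and it reasoned that the fragment built from C5, N4 and O1 is a dipole of high energy. It therefore expected a transition state late on the path, in which both breaking bonds would already be long. The forecaster judged N3-O1 to be the weaker bond, since it is a single bond flanked by lone pairs, and it expected this bond to be the more stretched of the two. The forecaster thought that C8-C5 would lag somewhat, but that it would still stretch beyond a normal bond. For the barrier the forecaster argued from ring openings of this kind in the gas phase. It expected the methyl group to help only slightly, and it reasoned that no charge or push-pull assistance would bring the value down.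

Now the calculation, geometry to begin with. The path starts from C8-C5 at 1.49 Å at the reactant end of the path and N3-O1 at 1.39 Å. At the saddle point the calculation gives lengths of 1.80 Å for C8-C5 and 2.20 Å for N3-O1 at the transition state, and the structure has a single imaginary frequency of 540i cm-1. How far has each bond gone? For what comes next, the bond orders are of Wiberg's kind, in the IAO basis and the charges are IAO charges, at B3LYP-D3(BJ)/def2-SVP. According to the calculation, N3-O1 stands at 74% of its change in bond order at the transition state, while C8-C5 stands at 46% of its change in bond order. As for the sequence, along the path N3-O1 changes before C8-C5, and the path runs in one stage. Averaged over both, the two breaking bonds have made 60% of their change in bond order on average at the transition state. The nitrogen of the departing fragment changes in charge along the way: the calculation gives N3 with a charge of -0.16 e at the reactant end of the path and N3 with a charge of -0.43 e at the transition state.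

Then the energies. As a convention, energies are given in electronic energy at ωB97M-V/def2-TZVP//B3LYP-D3(BJ)/def2-SVP in the gas phase, unless something else is named, and a barrier is counted from the minimum at the reactant end of the path. The calculation gives a barrier of 47.8 kcal/mol in electronic energy above the minimum at the reactant end of the path at ωB97M-V/def2-TZVP//B3LYP-D3(BJ)/def2-SVP in the gas phase. The two ends of the path are separated by a reaction energy of -0.9 kcal/mol in electronic energy between the minima at the two ends of the path at ωB97M-V/def2-TZVP//B3LYP-D3(BJ)/def2-SVP in the gas phase.

The verdicts follow, guess by guess. On the height of the climb, the blind forecast of 42.0 kcal/mol for the barrier in electronic energy above the minimum at the reactant end of the path at ωB97M-V/def2-TZVP//B3LYP-D3(BJ)/def2-SVP in the gas phase came out 5.8 kcal/mol too low. On the place of the saddle point along the path, the blind forecast that the transition state would be late does not hold: the saddle point is central. On the carbon-carbon distance, the blind forecast of 2.05 Å for C8-C5 at the transition state came out 0.25 Å too long. On the nitrogen-oxygen distance, the forecast of 2.15 Å for N3-O1 came out 0.05 Å too short, which counts as a hit.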